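`C[C@@H:6]([OH:1])[C@@H:9]1O[CH2:4]1`

On the left of the drawing, C6 carries a methyl group and the hydroxyl oxygen O1, and next to it sits C9, a carbon of the epoxide ring: `C[C@@H:6]([OH:1])[C@@H:9]1O[CH2:4]1>>C[C@@H:6]1[CH2:4]O[C@H:9]1[OH:1]`. The other epoxide carbon is the methylene C4. On the right, C9 carries O1 as its hydroxyl group and still holds the ring oxygen, while C6 carries the methyl group and is joined to C4. The starting ring has three members, the new ring has four, and oxygen sits in both. The exchange runs across the bond between C6 and C9: C6-O1 breaks, O1-C9 forms, C9-C4 breaks, C6-C4 forms. Two bonds form and two break, and the hydroxyl oxygen and the methylene trade places.

The forecaster reasoned that this swap would be costly, since two bonds would have to weaken at once. The forecaster judged the barrier on that ground and named a figure. The forecaster thought that C6-O1 would be the weakest link and would stretch first, helped by the methyl group on C6. The forecaster expected C4 then to shift onto C6. O1-C9 should close as the last event. The forecaster pictured a path in two stages, a stretching stage and then a closing stage. The forecaster reasoned that one small ring would be swapped for another and that the step would be roughly thermoneutral. The forecaster concluded that the transition state would be central.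

Now for the calculation. Barriers are counted from the minimum at the reactant end of the path; unless something else is named they are given in electronic energy, in the gas phase, at B3LYP-D3(BJ)/def2-SVP. Likewise, the bond orders are of Wiberg's kind, in the IAO basis.

Where does the transition state lie on the way from the epoxide to the oxetane? The transition state comes at 46% of the stretch of the path in which the bonds change. Watch C6-O1 and O1-C9 there: 46% into the stretch of the path in which the bonds change, the electronic energy at B3LYP-D3(BJ)/def2-SVP in the gas phase stands at 94.3 kcal/mol above the minimum at the reactant end of the path; C6-C4 is 2.37 Å long (bond order 0.29), O1-C9 is 1.88 Å long (0.38), C9-C4 is 1.86 Å long (0.35), C6-O1 is 2.08 Å long (0.33).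

How high is the climb? The calculation gives a barrier of 99.6 kcal/mol in electronic energy above the minimum at the reactant end of the path at ωB97M-V/def2-TZVP//B3LYP-D3(BJ)/def2-SVP in the gas phase. Beside it stands a barrier of 94.3 kcal/mol in electronic energy above the minimum at the reactant end of the path at B3LYP-D3(BJ)/def2-SVP in the gas phase. The blind forecast of 52.0 kcal/mol for the barrier in electronic energy above the minimum at the reactant end of the path at B3LYP-D3(BJ)/def2-SVP in the gas phase lies 42.3 kcal/mol under the calculated value.

As to where the saddle point sits, the blind forecast that the transition state would be central holds: the four forming and breaking bonds have made 50% of their change in bond order at the transition state, on average: by that measure (under 40% early, over 60% late) it is central; where it lies on the way, in per cent of the stretch, is another measure.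

Do the four bonds change together or one after the other? Along the path C6-C4 lags behind C6-O1, and along the path C9-C4 changes before C6-C4. The blind forecast that C6-O1 would change before O1-C9 along the path holds: along the path C6-O1 changes before O1-C9. The shape of the path comes next: the forecast that the path would run in two stages does not hold: along the path the bonds change in one stage.

Then the bonds to watch are C9-C4 and C6-O1: 76% into the stretch of the path in which the bonds change, the electronic energy at B3LYP-D3(BJ)/def2-SVP in the gas phase stands at 67.7 kcal/mol above the minimum at the reactant end of the path; C6-C4 is 2.23 Å long (bond order 0.74), O1-C9 is 1.62 Å long (0.81), C9-C4 is 2.05 Å long (0.06), C6-O1 is 2.22 Å long (0.07). The forecast that O1-C9 would close last does not hold: both here and at the transition state it is ahead of C6-C4 in bond order. At 76% of that stretch the path is not yet at its end: the energy there lies 77.7 kcal/mol above the minimum at the product end of the path. The calculation finds a -10.0 kcal/mol reaction energy in electronic energy between the minima at the two ends of the path at B3LYP-D3(BJ)/def2-SVP in the gas phase. At this level the step is more downhill than the roughly thermoneutral one that the forecaster expected.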